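The bonds that have to break in `CS[C:7]1=[CH:5][C@:9]2(c3ccccc3)[CH:3]=[CH:4][C@H:6]1[C:8](=O)[O:10]2>>O=[C:8]=[O:10].CS[c:7]1[cH:6][cH:4][cH:3][c:9](-c2ccccc2)[cH:5]1` are C6-C8 and C9-O10, and the bonds to be made are the double bonds of the new benzene ring and of the departing fragment. As drawn, from left to right, this step is a retro-Diels-Alder loss of carbon dioxide from the bicyclic adduct of a 2-pyrone and an alkyne. The reactant `CS[C:7]1=[CH:5][C@:9]2(c3ccccc3)[CH:3]=[CH:4][C@H:6]1[C:8](=O)[O:10]2` is a bridged bicycle with C6 and C9 as bridgeheads, both of them stereocentres as drawn. Three bridges link these two atoms. One runs through C7 and C5, which share a drawn double bond; another runs through C4 and C3, which also share one; the third is the lactone unit of C8 and O10, where C8 carries a carbonyl oxygen. Bridgehead C6 bears one hydrogen and is bonded to C4, C7 and C8. Bridgehead C9 bears the phenyl group and is bonded to C3, C5 and O10. C7 carries the methylthio group, and C5, C4 and C3 each carry one hydrogen. C8 and O10 leave as `O=[C:8]=[O:10]`, in which O10-C8 rises to a double bond. The six ring carbons remain as the benzene ring of `CS[c:7]1[cH:6][cH:4][cH:3][c:9](-c2ccccc2)[cH:5]1`: C6-C4, C6-C7, C3-C9 and C9-C5 gain double-bond character, and C4-C3 and C7-C5 become ring bonds of the arene. Outside the new ring, C6 keeps its hydrogen and C9 its phenyl group, and C5 stands between the phenyl-bearing C9 and the methylthio-bearing C7. Barriers from the reactant at its lowest located minimum, in electronic energy, in the gas phase, on geometries optimised at B3LYP-D3(BJ)/def2-SVP. At M06-2X/def2-TZVP this step's barrier is 14.6 kcal/mol, at ωB97M-V/def2-TZVP 14.1 kcal/mol: a move by -0.5 kcal/mol. Eight of ten of the 357 steps of its class computed alike show a move between -0.7 kcal/mol and -0.1 kcal/mol, with a median of -0.4 kcal/mol: this step lies inside that span. For a next step of this class computed alike, add the class's median to its barrier at M06-2X/def2-TZVP and allow 0.3 kcal/mol either way for the barrier at ωB97M-V/def2-TZVP: it held in eight of ten or more of these steps. With nothing added this step's barriers at M06-2X/def2-TZVP and at ωB97M-V/def2-TZVP lie 0.5 kcal/mol apart; the class's median added gives a sum of 14.2 kcal/mol, 0.1 kcal/mol away: within the allowance. This step is one of the 357 steps counted.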